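The question is what the barrier of the step `O=[N+]([O-])[C:6](CCC/[CH:2]=[CH:8]/[CH:7]=[CH2:9])=[CH2:4]>>O=[N+]([O-])[C@@:6]12CCC[C@@H:2]1[CH:8]=[CH:7][CH2:9][CH2:4]2` amounts to, given that one saddle point can be quoted with several numbers.

In the reactant `O=[N+]([O-])[C:6](CCC/[CH:2]=[CH:8]/[CH:7]=[CH2:9])=[CH2:4]`, the nitro group sits on C6, and C6 is doubly bonded to the methylene end C4. C6 also carries a chain of three methylene groups, and this chain ends at C2. C2 is doubly bonded to C8, C8 is singly bonded to C7, and C7 is doubly bonded to the methylene end C9. On the way to the product, C9-C4 forms and C2-C6 forms. C7-C8 rises to a double bond. C9-C7, C8-C2 and C4-C6 each drop to a single bond. The product `O=[N+]([O-])[C@]12CCC=C[C@H]1CCC2` is drawn with a six-membered ring fused to a five-membered ring, and the nitro group stands on a ring-fusion carbon. As drawn, from left to right, this step is an intramolecular Diels-Alder reaction. The transition state has the cis shape.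

Three questions are open. From where is the barrier counted? What do other levels of theory make of the same geometries? What does a continuum medium do to the number?

A number needs a convention: unless something else is named, an energy here is an electronic energy at ωB97M-V/def2-TZVP on geometries from B3LYP-D3(BJ)/def2-SVP in the gas phase, and a barrier is counted from the reactant at its lowest located minimum. The step then has a 23.1 kcal/mol barrier in electronic energy above the reactant at its lowest located minimum at ωB97M-V/def2-TZVP//B3LYP-D3(BJ)/def2-SVP in the gas phase.

Only one molecule reacts here, so no separated partners enter the count. From where else can the count start? The same saddle point also carries a 19.8 kcal/mol barrier in electronic energy above the minimum at the reactant end of the path at ωB97M-V/def2-TZVP//B3LYP-D3(BJ)/def2-SVP in the gas phase.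

Now the levels of theory. On the geometries optimised at B3LYP-D3(BJ)/def2-SVP, the saddle point's and those of the minima on both sides, the barrier in electronic energy above the reactant at its lowest located minimum in the gas phase comes to 16.7 kcal/mol at B3LYP-D3(BJ)/def2-SVP, 17.0 kcal/mol at PBE0-D3(BJ)/def2-TZVP, 21.1 kcal/mol at ωB97X-D/def2-SVP, 24.2 kcal/mol at ωB97X-D/def2-TZVP and 23.1 kcal/mol at ωB97M-V/def2-TZVP. How far does each level move the number away from the level that produced the geometries? Taking them in turn, set against B3LYP-D3(BJ)/def2-SVP, PBE0-D3(BJ)/def2-TZVP//B3LYP-D3(BJ)/def2-SVP moves the barrier, counted from the reactant at its lowest located minimum, by 0.2 kcal/mol, which counts as about the same, both in electronic energy in the gas phase. Next, set against B3LYP-D3(BJ)/def2-SVP, ωB97X-D/def2-SVP//B3LYP-D3(BJ)/def2-SVP raises the barrier, counted from the reactant at its lowest located minimum, by 4.4 kcal/mol, both in electronic energy in the gas phase. Then, set against B3LYP-D3(BJ)/def2-SVP, ωB97X-D/def2-TZVP//B3LYP-D3(BJ)/def2-SVP raises the barrier, counted from the reactant at its lowest located minimum, by 7.5 kcal/mol, both in electronic energy in the gas phase.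

Two solvents remain, each in two continuum models. Going from the gas phase to a conductor-like polarizable continuum model of toluene at B3LYP-D3(BJ)/def2-SVP, in electronic energy, moves the barrier, counted from the reactant at its lowest located minimum, by 0.1 kcal/mol, which counts as about the same. The other model of that solvent comes next: going from the gas phase to the SMD (solvation model based on density) continuum model of toluene at B3LYP-D3(BJ)/def2-SVP, in electronic energy, moves the barrier, counted from the reactant at its lowest located minimum, by 0.3 kcal/mol, which counts as about the same. For the second solvent, going from the gas phase to a conductor-like polarizable continuum model of acetonitrile at B3LYP-D3(BJ)/def2-SVP, in electronic energy, moves the barrier, counted from the reactant at its lowest located minimum, by 0.4 kcal/mol, which counts as about the same. And with its other model, going from the gas phase to the SMD (solvation model based on density) continuum model of acetonitrile at B3LYP-D3(BJ)/def2-SVP, in electronic energy, moves the barrier, counted from the reactant at its lowest located minimum, by 0.6 kcal/mol, which counts as about the same.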